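I start with what is drawn. The diene is `[CH2:4]=[CH:6][C:5](=[CH2:3])Cl` in both reactions, with chlorine on C5 and two methylene ends, C3 and C4. The dienophile is `O=C/[CH:8]=[CH:9]/C(F)(F)F` in the trifluoromethyl member and `O=C/[CH:8]=[CH:9]/Cl` in the chloro member. C8 carries the aldehyde group in both. C9 carries the group that varies. Two bonds form: C4-C9 and C3-C8. C9-C8, C4-C6 and C3-C5 drop to single bonds, and C5-C6 rises to a double bond. The product ring has six members. The varied group sits directly on C9, an atom that gains a bond. That is the one change, and I keep my eye on it.

What would the structures lead one to expect? The forecaster reasoned that the trifluoromethyl group would withdraw electrons more strongly than chlorine. It thought chlorine would give some lone-pair density back to the alkene. The forecaster expected the fluorines to be pushed toward C4 and its hydrogens as C9 takes up its new bond. The forecaster judged that this cost would outweigh the stronger electronic pull. The forecaster concluded that the chloro member would have the lower barrier. It reasoned that both groups would withdraw electrons and keep the two barriers close.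

Now the barriers, and I fix the convention: energies are given in electronic energy at ωB97M-V/def2-TZVP//B3LYP-D3(BJ)/def2-SVP in the gas phase, unless something else is named, and a barrier is counted from the separated molecules. The blind forecast that the chloro member would have the lower barrier does not hold: the barrier in electronic energy above the separated molecules at ωB97M-V/def2-TZVP//B3LYP-D3(BJ)/def2-SVP in the gas phase for the trifluoromethyl member, 14.3 kcal/mol, is lower than that for the chloro member, 18.2 kcal/mol. On the size of the gap, the blind forecast of 1.5 kcal/mol for the gap by which the chloro member would lie below the other, both barriers taken in electronic energy above the separated molecules at ωB97M-V/def2-TZVP//B3LYP-D3(BJ)/def2-SVP in the gas phase, came out 5.4 kcal/mol too large. Put as one figure, the barrier in electronic energy above the separated molecules at ωB97M-V/def2-TZVP//B3LYP-D3(BJ)/def2-SVP in the gas phase of the chloro member lies 3.9 kcal/mol above that of the trifluoromethyl member.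

Next I look inside each transition state. Charges are IAO charges and bond orders are Wiberg bond orders in the IAO basis, at B3LYP-D3(BJ)/def2-SVP. The transition state is early in both members.

The varied group sits on C9. The bond I ask about next is C4-C9, and beside it C3-C8. I take this pair in the chloro member: at the transition state of the chloro member, C3-C8 is less advanced than C4-C9.

Now I set the two members side by side. Across the pair, the two members are about the same in the mean share of their change in bond order that the two forming bonds have made, the charge on C4, the charge on C3, the charge on C8 and the synchronicity, all at the transition state.

That leaves C9 itself, the atom that carries the varied group. On this atom, the charge on C9 at the transition state of the chloro member, -0.11 e, is more positive than that at the transition state of the trifluoromethyl member, -0.17 e.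

Where does the step end? I go to the product side of each member. The reaction energy in electronic energy between the separate, relaxed molecules of the two sides at ωB97M-V/def2-TZVP//B3LYP-D3(BJ)/def2-SVP in the gas phase for the trifluoromethyl member, -50.6 kcal/mol, is lower than that for the chloro member, -48.3 kcal/mol.

One look remains, at the method that gave the geometries: the barrier in electronic energy above the separated molecules at B3LYP-D3(BJ)/def2-SVP in the gas phase for the trifluoromethyl member, 6.8 kcal/mol, is lower than that for the chloro member, 11.4 kcal/mol.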